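Put yourself where the forecaster stood. It could see the structures, the bonds that change, the level and the medium; it could see no number from the calculation. Here is the step as it stood on its page: `O=[c:6]1[o:1][n:7][c:4](-[c:2]2ccc(Br)o2)[o:9]1>>O=[C:6]=[O:1].Brc1cc[c:2]([N:7]=[C:4]=[O:9])o1`.

As drawn, from left to right, this step is a loss of carbon dioxide from a dioxazolone to an isocyanate (the Lossen type).

Read the reactant with me. You have a five-membered ring of O1, N7, C4, O9 and C6. C6 also carries a carbonyl oxygen outside the ring, and C4 carries the brominated furan ring through C2. Now read the products. C6 keeps O1 and leaves as carbon dioxide, O9 stays on C4, and C2 now sits on N7. Three bonds break, C2-C4, N7-O1 and C6-O9, and one forms, C2-N7.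

What can you reason from that alone? The forecaster reasoned that N7-O1 would be the weakest link. It expected N7-O1 to be stretched the furthest and C6-O9 to be stretched less. The forecaster pictured C2 donating electron density toward N7 as O1 departs. It thought that this donation would ease the migration. It judged that the loss of carbon dioxide would give a large driving force. The forecaster concluded that the transition state should be central, with the ring still partly intact. The forecaster guessed a barrier from these lines. It guessed a length for each of those two stretched bonds as well.

Now to the calculation. What follows is free energy (low modes after Grimme, 1 M) at ωB97M-V/def2-TZVP on geometries from B3LYP-D3(BJ)/def2-SVP in the gas phase, with each barrier counted from the reactant at its lowest located minimum, wherever nothing else is named. The step as a whole comes with a -52.9 kcal/mol reaction energy between the separate, relaxed molecules of the two sides, in free energy (low modes after Grimme, 1 M) at ωB97M-V/def2-TZVP//B3LYP-D3(BJ)/def2-SVP in the gas phase.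

How high is the climb? The barrier in free energy (low modes after Grimme, 1 M) above the reactant at its lowest located minimum in the gas phase, always with the saddle point and the minima on both sides as optimised at B3LYP-D3(BJ)/def2-SVP, comes to 36.3 kcal/mol at B3LYP-D3(BJ)/def2-SVP, 35.3 kcal/mol at B3LYP/6-31G(d), 43.7 kcal/mol at ωB97X-D/def2-SVP, 40.7 kcal/mol at ωB97X-D/def2-TZVP and 39.7 kcal/mol at ωB97M-V/def2-TZVP. The blind forecast of 31.0 kcal/mol for the barrier in free energy (low modes after Grimme, 1 M) above the reactant at its lowest located minimum at ωB97M-V/def2-TZVP//B3LYP-D3(BJ)/def2-SVP in the gas phase came out 8.7 kcal/mol too low.

What does the saddle point look like? It has a single imaginary frequency of 446i cm-1. Take the nitrogen-oxygen bond next. The reactant has N7-O1 measuring 1.41 Å at the reactant end of the path, and the saddle point has N7-O1 measuring 1.93 Å at the transition state. The forecast of 1.98 Å for N7-O1 came out 0.05 Å too long, which counts as a hit.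

Then the carbon-oxygen bond of the departing carbon dioxide. The reactant has C6-O9 measuring 1.39 Å at the reactant end of the path, and the saddle point has C6-O9 measuring 2.02 Å at the transition state. The forecast of 1.85 Å for C6-O9 came out 0.17 Å too short. The guess that N7-O1 would be stretched the furthest did not hold: at the saddle point C6-O9 is stretched further.

And the migrating carbon? The reactant has C2-C4 measuring 1.44 Å at the reactant end of the path, and the saddle point has C2-C4 measuring 1.49 Å at the transition state. On the nitrogen side the saddle point has C2-N7 measuring 2.09 Å, and the path ends with C2-N7 measuring 1.36 Å at the product end of the path. In the motion across the saddle point, N7-O1 makes up 42% of the stretching of the four forming and breaking bonds in the imaginary mode, and C6-O9 makes up 36% of the stretching of the four forming and breaking bonds in the imaginary mode.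

Bond orders are Wiberg bond orders in the IAO basis and charges are IAO charges, at B3LYP-D3(BJ)/def2-SVP. With that settled, how far has each bond come? Along the path the bonds change in one stage. The bond order of N7-O1 at the transition state, 0.36, is smaller than that of C2-C4, 0.90. The two bonds of the emerging molecules show an O1-C6 bond order of 1.63 at the transition state and a C4-O9 bond order of 1.46. N7-O1 has covered 64% of the way to its product bond order, and C6-O9 has covered 73% of the way to its product bond order. C2-N7 has covered 17% of the way to its product bond order, and C2-C4 has covered 18% of the way to its product bond order. The four forming and breaking bonds have made 43% of their change in bond order on average. The blind forecast that the transition state would be central holds: the saddle point is central.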